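The formyl member: `CC(C)/[CH:1]=[S+:2]/[O-:7].O=C[CH:9]=[CH2:4]>>CC(C)[C@H:1]1[S:2][O:7][CH2:4][C@@H:9]1C=O`. The methoxycarbonyl member: `CC(C)/[CH:1]=[S+:2]/[O-:7].COC(=O)[CH:9]=[CH2:4]>>COC(=O)[C@H:9]1[C@H:1](C(C)C)[S:2][O:7][CH2:4]1`. The two reactions shown share their class: either one, taken from left to right as drawn, is a 1,3-dipolar cycloaddition of a sulfine (a thiocarbonyl oxide) to an alkene.

The single change between the two reactions is the group on C9: a formyl group in the formyl member, a methoxycarbonyl group in the methoxycarbonyl member. In both members the left-hand side holds two separate molecules. One is the sulfine, whose carbon C1 carries an isopropyl group and a double bond to S2; as drawn, S2 bears a positive formal charge and its oxygen O7 a negative one. The other is the alkene with its double bond between C9 and the methylene end C4. The right-hand side of each member is one molecule, a five-membered ring running C1, S2, O7, C4, C9 and back to C1, and it bears no formal charges. Two bonds stand on the right-hand side that are absent on the left: C1-C9 and O7-C4. C1-S2 drops to a single bond, and C9-C4 drops to a single bond. No link between two atoms is gone altogether. The changed group stands directly on C9, an atom whose bonds change: on the left-hand side it is attached to an alkene carbon, on the right-hand side to a ring carbon bonded to C1 and C4. The atoms of the group itself take part in none of these bond changes.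

Neither the kind of energy nor the medium changes: each number is an electronic reaction energy in the gas phase; for both members the reaction energy is taken between the separate, relaxed molecules of the two sides, right-hand side less left-hand side; two reaction energies within 1.0 kcal/mol of each other are too close to call; otherwise the more negative one is named as the lower; structures are not part of the comparison: reactants and products are those optimised at B3LYP-D3(BJ)/def2-SVP for both levels. For the reaction energy at B3LYP/def2-SVP the calculation returns -32.4 kcal/mol for the formyl member and -34.8 kcal/mol for the methoxycarbonyl member: a difference of 2.4 kcal/mol, and the methoxycarbonyl member lies lower. The reaction energies at B3LYP-D3(BJ)/def2-SVP are -40.5 kcal/mol (the formyl member) and -43.7 kcal/mol (the methoxycarbonyl member); the difference comes to 3.2 kcal/mol, and the lower value belongs to the methoxycarbonyl member. The difference, the methoxycarbonyl member's reaction energy less the formyl member's, is itself a reaction energy: that of a formal exchange, the methoxycarbonyl member's reaction run forwards and the formyl member's run backwards. As the level changes, the formyl member's reaction energy shifts by -8.1 kcal/mol, the methoxycarbonyl member's by -8.9 kcal/mol; with its sign, the difference is -2.4 kcal/mol before and -3.2 kcal/mol after the change, 0.8 kcal/mol apart. From 376 reactions of this class 480 pairs were formed and counted: this change of level shifts a reaction energy by 9.4 kcal/mol and the difference within a pair by 0.5 kcal/mol, median sizes; in eight pairs out of ten the difference changes by at most 1.2 kcal/mol; for the 372 pairs that can be ranked at B3LYP/def2-SVP, the ranking at B3LYP-D3(BJ)/def2-SVP is the same in 347, reversed in none and too close to call in 25; this pair is part of that count. Given a further pair from this class, carry the difference at B3LYP/def2-SVP over unchanged; eight times out of ten the difference at B3LYP-D3(BJ)/def2-SVP lies within 1.2 kcal/mol of that; the lower member stays the lower in 347 of 372 pairs that can be ranked; the 0.5 kcal/mol of a difference compares with 9.4 kcal/mol for a reaction energy on its own: at least double; the accuracy of either level is not what these counts test. The rule, applied to this pair, misses by 0.8 kcal/mol, within the 1.2 kcal/mol allowed; the methoxycarbonyl member stays the lower member, at B3LYP/def2-SVP and at B3LYP-D3(BJ)/def2-SVP.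

How often such an estimate holds was counted on some computed cases of the class; for further cases it may hold less often.

A basis as small as def2-SVP describes oxidised sulfur poorly. The reaction energies are better taken from ωB97M-V/def2-TZVP, which on the same geometries gives -32.5 kcal/mol for the formyl member and -35.0 kcal/mol for the methoxycarbonyl member.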